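Notes to self on the fragmentation of `CCO[C@H]1C[C@H]1C`. What the forecaster could see: the drawn structures, the list of bonds that change, and the method. What it had no access to: any energy, length or bond order from the calculation.

The labelled reaction is `C[C@@H]1C[C@@H:9]1[O:7][CH2:1][CH3:4]>>[CH2:4]=[CH2:1].[H][H].C[C@@H]1C[C:9]1=[O:7]`. Reading it off the drawing: C9 is a carbon of the three-membered ring and carries H9 and the ether oxygen O7. O7 is joined to the methylene carbon C1, C1 to the terminal carbon C4, and C4 carries H4. Three bonds break, namely C4-H4, C1-O7 and C9-H9. One bond forms, H4-H9. The products are `C=C`, `[H][H]` and the ketone `C[C@@H]1CC1=O`. The reacting atoms form a ring of six atoms at the transition state.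

Now the forecast. The forecaster reasoned that two carbon-hydrogen bonds and a carbon-oxygen bond would have to be loosened at once. It reasoned that the payback from dihydrogen, the carbonyl and the alkene would arrive only near the end. The forecaster argued that a carbonyl carbon inside a three-membered ring should be poorly stabilised, so the product side should be pushed up in energy. The methyl group and the ethyl chain were expected to give no help. From this the forecaster concluded that the barrier should lie above ordinary pericyclic values. The forecaster inferred that an energetically costly reaction should pull the saddle point toward the products, so the transition state should be late. It expected C1-O7 to be close to rupture there and C9-H9 to be clearly stretched.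

On to the calculation, geometry to begin with. The ether bond starts from a C1-O7 distance of 1.42 Å at the reactant end of the path, and the optimised saddle point has a C1-O7 distance of 2.25 Å at the transition state. On that length, the forecast of 2.05 Å for C1-O7 was 0.20 Å too short. The bond from the ring carbon to hydrogen starts from a C9-H9 distance of 1.10 Å at the reactant end of the path and is found with a C9-H9 distance of 1.47 Å at the transition state. The forecast of 1.55 Å for C9-H9 was 0.08 Å too long, which counts as a hit. The other two distances of the ring, for completeness, are an H4-H9 distance of 0.91 Å and a C4-H4 distance of 1.52 Å.

Next question: how far have the bonds come? A convention for this: by bond order is meant the Wiberg bond order in the IAO basis, by charge the IAO charge, at B3LYP-D3(BJ)/def2-SVP. Bond by bond, C1-O7 has covered 75% of the way to its product bond order at the transition state, and H4-H9 has covered 52% of the way to its product bond order. For the pair of bonds to hydrogen, at the transition state, C4-H4 and C9-H9 are about equally far along. Overall, the four forming and breaking bonds have made 64% of their change in bond order on average at the transition state. Where the saddle point sits: the blind forecast that the transition state would be late holds: the saddle point is late.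

Energies come at the end. Convention: energies are given in electronic energy at ωB97M-V/def2-TZVP//B3LYP-D3(BJ)/def2-SVP in the gas phase, unless something else is named, and a barrier is counted from the minimum at the reactant end of the path. The computed overall change is a 52.5 kcal/mol reaction energy in electronic energy between the minima at the two ends of the path at ωB97M-V/def2-TZVP//B3LYP-D3(BJ)/def2-SVP in the gas phase. The climb to the saddle point comes out as a barrier in electronic energy above the minimum at the reactant end of the path at ωB97M-V/def2-TZVP//B3LYP-D3(BJ)/def2-SVP in the gas phase that comes to 90.1 kcal/mol. For my calibration file, the blind forecast of 72.0 kcal/mol for the barrier in electronic energy above the minimum at the reactant end of the path at ωB97M-V/def2-TZVP//B3LYP-D3(BJ)/def2-SVP in the gas phase was 18.1 kcal/mol too low.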